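Start with the drawing, since everything here can be read from it: `C[CH2:3][OH:1].C[C:6](C)=[N:9]c1c(F)c(F)c(F)c(F)c1F>>C[CH:3]=[O:1].C[CH:6](C)[NH:9]c1c(F)c(F)c(F)c(F)c1F`. On the alcohol, C3 carries a methyl group, two hydrogens and the oxygen O1, and O1 carries H1. On the imine, C6 carries two methyl groups and a double bond to N9, and N9 carries a benzene ring with a fluorine on each of its five free positions. Two bonds break, H3-C3 and O1-H1. Two bonds form, H3-C6 and H1-N9. C3-O1 rises to a double bond, and C6-N9 drops to a single bond. So H3 passes from carbon to carbon, and H1 passes from oxygen to nitrogen.

As drawn, from left to right, this step is an uncatalysed transfer of two hydrogens from an alcohol to an imine.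

How high is the barrier for this step? From where should it be counted: from the two molecules apart, or from the complex that they form? How far does the number move when the method changes? And where does the step end up?

One saddle point can be quoted as several numbers, all correct. Here, what follows is electronic energy at ωB97M-V/def2-TZVP on geometries from B3LYP-D3(BJ)/def2-SVP in the gas phase, with each barrier counted from the separated molecules, wherever nothing else is named. The calculation gives this step a 32.6 kcal/mol barrier at ωB97M-V/def2-TZVP//B3LYP-D3(BJ)/def2-SVP in the gas phase, in electronic energy, above the separated molecules.

The two partners can also meet and form a complex, and that complex is a second place to start the count. Counted from there, the step has a 40.8 kcal/mol barrier at ωB97M-V/def2-TZVP//B3LYP-D3(BJ)/def2-SVP in the gas phase, in electronic energy, above the complex of the two partners. The same two starting points can be compared with the method that produced the structures. There, counted from the complex of the two partners the barrier in electronic energy at B3LYP-D3(BJ)/def2-SVP in the gas phase is 13.5 kcal/mol higher than counted from the separated molecules. Keep basis-set superposition in mind: with a double-zeta basis, partners that sit close use each other's basis functions, so the complex and the saddle point both come out a few kcal/mol too low relative to the separated molecules.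

The next question is the method. The structures stay as they are, and only the energy recipe changes. Keeping the structures of the saddle point and of the minima on both sides as B3LYP-D3(BJ)/def2-SVP gave them, the barrier in electronic energy above the separated molecules in the gas phase is 21.2 kcal/mol at B3LYP-D3(BJ)/def2-SVP, 28.4 kcal/mol at B3LYP-D3(BJ)/def2-TZVP, 19.7 kcal/mol at PBE0-D3(BJ)/def2-SVP, 25.8 kcal/mol at PBE0-D3(BJ)/def2-TZVP and 32.6 kcal/mol at ωB97M-V/def2-TZVP. For the basis set alone, going from B3LYP-D3(BJ)/def2-SVP to B3LYP-D3(BJ)/def2-TZVP//B3LYP-D3(BJ)/def2-SVP, in electronic energy in the gas phase, raises the barrier, counted from the separated molecules, by 7.2 kcal/mol. For the functional alone, going from B3LYP-D3(BJ)/def2-SVP to PBE0-D3(BJ)/def2-SVP//B3LYP-D3(BJ)/def2-SVP, in electronic energy in the gas phase, lowers the barrier, counted from the separated molecules, by 1.5 kcal/mol. With both changed, going from B3LYP-D3(BJ)/def2-SVP to PBE0-D3(BJ)/def2-TZVP//B3LYP-D3(BJ)/def2-SVP, in electronic energy in the gas phase, raises the barrier, counted from the separated molecules, by 4.6 kcal/mol.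

That leaves the far end of the path, with the aldehyde and the amine. The step has a -2.3 kcal/mol reaction energy at B3LYP-D3(BJ)/def2-SVP in the gas phase, in electronic energy, between the minima at the two ends of the path. The calculation gives a 0.0 kcal/mol reaction energy at ωB97M-V/def2-TZVP//B3LYP-D3(BJ)/def2-SVP in the gas phase, in electronic energy, between the minima at the two ends of the path.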